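`N#Cc1ccc([C@H]2C[C@@H:5]3[CH:2]=[CH:7][C@H:8]2[C:3](=O)[O:4]3)cc1`

C8, one bridgehead of the reactant, carries the carbonyl carbon C3 of an ester group, and the ring carbon next to C8 carries a phenyl ring with a cyano group in the para position. C5, the other bridgehead, carries the ester oxygen O4, and a methylene group stands next to it. C2 and C7, the two carbons of an alkene unit, stand next to C5 and C8 respectively, each with one hydrogen. The reaction as drawn is `N#Cc1ccc([C@H]2C[C@@H:5]3[CH:2]=[CH:7][C@H:8]2[C:3](=O)[O:4]3)cc1>>O=[C:3]=[O:4].N#Cc1ccc([C@H]2C[CH:5]=[CH:2][CH:7]=[CH:8]2)cc1`. The step drawn here, read from left to right, is a retro-Diels-Alder loss of carbon dioxide from the bicyclic adduct of a 2-pyrone and an alkene. The reactant `N#Cc1ccc([C@H]2C[C@@H:5]3[CH:2]=[CH:7][C@H:8]2[C:3](=O)[O:4]3)cc1` is one molecule in which three bridges span C5 and C8: the alkene unit, the ester unit and a saturated two-carbon unit. The product side holds two molecules. One is carbon dioxide, `O=[C:3]=[O:4]`, which contains C3, O4 and the carbonyl oxygen of the ester group. The other is `N#Cc1ccc([C@@H]2[CH:8]=[CH:7][CH:2]=[CH:5]C2)cc1`, a single six-membered carbon ring with two double bonds, in which the cyanophenyl group stands on a saturated ring carbon beside the methylene group. Two bonds break: C8-C3 and C5-O4. No new bond joins atoms that are unbonded in the reactant. C2-C5 rises to a double bond, and C8-C7 rises to a double bond. C7-C2 drops to a single bond. O4-C3 rises to a double bond, and C3 then carries two carbon-oxygen double bonds. Both reaction energies are taken between the separate, relaxed molecules of the two sides, the reactant side's energy being taken off the product side's; in this class one molecule becomes two; energies, geometries and harmonic frequencies alike come from B3LYP-D3(BJ)/def2-SVP, gas phase. In electronic energy the reaction energy is -3.8 kcal/mol, with zero-point energy -7.5 kcal/mol: this step's correction comes to -3.7 kcal/mol. The correction is a change in zero-point energy, the energy that every vibration keeps even at absolute zero: two molecules made from one have fewer vibrations together than the one had. Over 8,144 computed steps of every class in which one molecule becomes two (up to 24 non-hydrogen atoms), the median correction is -3.8 kcal/mol, four in five from -5.0 kcal/mol to -2.4 kcal/mol; where no class is known, take 3.8 kcal/mol off the electronic reaction energy and keep a margin of 1.4 kcal/mol. In this one class 384 steps are counted: median correction -3.6 kcal/mol, four fifths of them between -3.8 kcal/mol and -3.1 kcal/mol; this step lies inside that range. For a further step of the class: take 3.6 kcal/mol off its electronic reaction energy to obtain the one with zero-point energy; margin 0.5 kcal/mol, as far as that range reaches from the median; such a margin covers the correction alone and says nothing of how accurate either reaction energy is. For this step the count of molecules alone leads to -7.6 kcal/mol, the calculation to -7.5 kcal/mol: a gap of 0.1 kcal/mol, inside the count's margin of 1.4 kcal/mol. The class's rule, worked likewise: -3.8 kcal/mol less 3.6 kcal/mol gives -7.4 kcal/mol, 0.1 kcal/mol from the computed -7.5 kcal/mol, inside the class's margin of 0.5 kcal/mol; of the two rules neither lands nearer.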